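The reactant `CO[C:1]([O:8][CH2:3][C:2](C(C)(C)C)=[CH2:4])=[S:7]` carries a methoxy group on C1, and C1 is double-bonded to S7 and singly bonded to O8. O8 leads to the methylene carbon C3, and C3 is joined to C2, which bears a tert-butyl group and the terminal methylene carbon C4. The reaction as drawn is `CO[C:1]([O:8][CH2:3][C:2](C(C)(C)C)=[CH2:4])=[S:7]>>CO[C:1](=[O:8])[S:7][CH2:4][C:2](C(C)(C)C)=[CH2:3]`. S7-C4 forms and O8-C3 breaks; C1-O8 rises to a double bond and C3-C2 rises to a double bond; S7-C1 drops to a single bond and C2-C4 drops to a single bond. The step drawn here, read from left to right, is a concerted [3,3] rearrangement of an O-allylic thiono compound to the S-allylic thiolo compound. At the saddle point the reacting atoms form a ring of six atoms in a chair shape, roughly as in the chair form of cyclohexane.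

From these structures the forecaster reasoned that a weak carbon-sulfur double bond would be traded for a strong carbon-oxygen double bond, and that the gain in the pi bond would outweigh the loss in the sigma bond. The forecaster judged the step to end downhill. The methoxy group should add to the stabilisation of the product side. For the climb, the forecaster pictured a polarized transition state with negative charge drifting onto the thiocarbonyl fragment and positive character on the allyl part. The tert-butyl group on C2 should stabilise that allyl unit a little. The soft forming carbon-sulfur bond should ease the climb, and the weak allylic carbon-oxygen bond should ease it too.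

In what follows, energies are given in electronic energy at ωB97M-V/def2-TZVP//B3LYP-D3(BJ)/def2-SVP in the gas phase, unless something else is named, and a barrier is counted from the reactant at its lowest located minimum. The height of the barrier comes next. The calculation arrives at a barrier in electronic energy above the reactant at its lowest located minimum at ωB97M-V/def2-TZVP//B3LYP-D3(BJ)/def2-SVP in the gas phase that comes to 30.9 kcal/mol. The blind forecast of 27.0 kcal/mol for the barrier in electronic energy above the reactant at its lowest located minimum at ωB97M-V/def2-TZVP//B3LYP-D3(BJ)/def2-SVP in the gas phase was 3.9 kcal/mol too low.

The same saddle point carries other values under other methods. On the geometries optimised at B3LYP-D3(BJ)/def2-SVP, the saddle point's and those of the minima on both sides, the barrier in electronic energy above the reactant at its lowest located minimum in the gas phase comes to 25.2 kcal/mol at B3LYP-D3(BJ)/def2-SVP, 23.8 kcal/mol at B3LYP-D3(BJ)/def2-TZVP, 31.1 kcal/mol at M06-2X/6-311+G(d,p), 32.9 kcal/mol at M06-2X/6-31G(d) and 30.9 kcal/mol at ωB97M-V/def2-TZVP. Taken against the method of the geometries, in electronic energy in the gas phase, the change from B3LYP-D3(BJ)/def2-SVP to B3LYP-D3(BJ)/def2-TZVP//B3LYP-D3(BJ)/def2-SVP lowers the barrier, counted from the reactant at its lowest located minimum, by 1.4 kcal/mol. A second comparison has the same starting point: in electronic energy in the gas phase, the change from B3LYP-D3(BJ)/def2-SVP to M06-2X/6-311+G(d,p)//B3LYP-D3(BJ)/def2-SVP raises the barrier, counted from the reactant at its lowest located minimum, by 5.9 kcal/mol. The third is of the same kind, and in electronic energy in the gas phase, the change from B3LYP-D3(BJ)/def2-SVP to M06-2X/6-31G(d)//B3LYP-D3(BJ)/def2-SVP raises the barrier, counted from the reactant at its lowest located minimum, by 7.7 kcal/mol.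

The medium is the last thing varied. Going from the gas phase to a conductor-like polarizable continuum model of acetonitrile at B3LYP-D3(BJ)/def2-SVP, in electronic energy, lowers the barrier, counted from the reactant at its lowest located minimum, by 2.3 kcal/mol. Alongside it, going from the gas phase to the SMD (solvation model based on density) continuum model of acetonitrile at B3LYP-D3(BJ)/def2-SVP, in electronic energy, lowers the barrier, counted from the reactant at its lowest located minimum, by 2.0 kcal/mol. Turning to the second solvent, going from the gas phase to a conductor-like polarizable continuum model of toluene at B3LYP-D3(BJ)/def2-SVP, in electronic energy, lowers the barrier, counted from the reactant at its lowest located minimum, by 1.2 kcal/mol. Beside that, going from the gas phase to the SMD (solvation model based on density) continuum model of toluene at B3LYP-D3(BJ)/def2-SVP, in electronic energy, moves the barrier, counted from the reactant at its lowest located minimum, by 0.8 kcal/mol, which counts as about the same.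

The calculation gives a -12.3 kcal/mol reaction energy in electronic energy between the minima at the two ends of the path at ωB97M-V/def2-TZVP//B3LYP-D3(BJ)/def2-SVP in the gas phase. The path also has a -11.4 kcal/mol reaction energy in electronic energy between the minima at the two ends of the path at B3LYP-D3(BJ)/def2-SVP in the gas phase. The two sides have a -15.3 kcal/mol reaction energy in electronic energy between the separate, relaxed molecules of the two sides at ωB97M-V/def2-TZVP//B3LYP-D3(BJ)/def2-SVP in the gas phase. The blind forecast of -17.0 kcal/mol for the reaction energy in electronic energy between the separate, relaxed molecules of the two sides at ωB97M-V/def2-TZVP//B3LYP-D3(BJ)/def2-SVP in the gas phase was 1.7 kcal/mol too low, which counts as a hit.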